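What can be said with certainty before any energy is known? Only what the drawing shows, and the drawing begins with the groups around the reacting atoms. The fluoro member is drawn as `CO[c:2]1[cH:1][cH:9]o[cH:8]1.FC[CH:7]=[O:4]>>CO[C:2]1=[CH:1][C@@H:9]2O[C@H:8]1[C@H:7](CF)[O:4]2`.

In `CO[c:2]1[cH:1][cH:9]o[cH:8]1`, the molecule common to all six members, the methoxy group stands on C2. C2 is bonded to C8 and to C1, and C1 is bonded to C9. C8 and C9 are the two ring carbons bonded to the ring oxygen. The other molecule is an aldehyde, with C7 as its carbonyl carbon and O4 as its carbonyl oxygen. In `[O:4]=[CH:7]CF`, C7 carries a methylene group, and that methylene carbon bears the fluorine.

Which bonds have to change? Two bonds form: C8-C7 and C9-O4. In the drawn product, C7-O4 drops to a single bond, C8-C2 drops to a single bond, C1-C9 drops to a single bond, and C2-C1 rises to a double bond. In every member the reacting atoms form a ring of six atoms at the transition state.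

What differs from member to member? Only the group on the methylene carbon next to C7. Two members carry a heteroatom there: the fluoro member and the ethoxy member, drawn as `CCOCC=O`. Four carry a benzene ring on that carbon: the 3-fluorophenyl, the 4-bromophenyl, the 3,5-difluorophenyl and the pentafluorophenyl member, the last drawn as `O=CCc1c(F)c(F)c(F)c(F)c1F`. In these four the halogens stand on the ring, and the ring stands on the methylene carbon.

What should those groups do to the barrier, judged from the structures alone? The forecaster reasoned that the methoxy group would make the furan electron-rich and that the barrier would then depend on how electron-poor the carbonyl would be. It reasoned that any pull of electrons away from C7 and O4 would lower the barrier. The forecaster expected that the fluoro member would have the lowest barrier, with its fluorine set closest to C7. The forecaster judged that the ethoxy group would pull less strongly than fluorine. It reasoned that the aryl rings would pull more weakly from their greater distance. The forecaster thought that these rings could still lie over the furan and gain contact with it. The forecaster expected that the pentafluorophenyl member would come second, with the strongest pull among the rings. The 3,5-difluorophenyl member should come next, slightly ahead of the ethoxy member. The 3-fluorophenyl member should then follow with its one fluorine. The forecaster expected that the 4-bromophenyl member would have the highest barrier, with the weakest pull from its single bromine.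

Before a barrier can be quoted, its terms need fixing: unless something else is named, an energy here is an electronic energy at ωB97M-V/def2-TZVP on geometries from B3LYP-D3(BJ)/def2-SVP in the gas phase and a barrier is counted from the separated molecules.

The blind forecast that the barriers would rise in the order the fluoro member, the pentafluorophenyl member, the 3,5-difluorophenyl member, the ethoxy member, the 3-fluorophenyl member and the 4-bromophenyl member does not hold: in rising order of the barrier in electronic energy above the separated molecules at ωB97M-V/def2-TZVP//B3LYP-D3(BJ)/def2-SVP in the gas phase: the 3,5-difluorophenyl member, 15.9 kcal/mol, and the fluoro member, 15.9 kcal/mol, about the same; the pentafluorophenyl member, 17.6 kcal/mol, and the 3-fluorophenyl member, 17.8 kcal/mol, and the 4-bromophenyl member, 17.8 kcal/mol, and the ethoxy member, 17.9 kcal/mol, about the same.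

In the calculation the series covers a range of 2.0 kcal/mol between the lowest and the highest value of the barrier in electronic energy above the separated molecules at ωB97M-V/def2-TZVP//B3LYP-D3(BJ)/def2-SVP in the gas phase in the series.

Does anything else vary from member to member? One quantity at a time, and the reaction energy is the place to start. Begin with a reaction energy for the fluoro member of -6.9 kcal/mol in electronic energy between the separate, relaxed molecules of the two sides at ωB97M-V/def2-TZVP//B3LYP-D3(BJ)/def2-SVP in the gas phase. Beside it stands a reaction energy for the 3,5-difluorophenyl member of -6.4 kcal/mol in electronic energy between the separate, relaxed molecules of the two sides at ωB97M-V/def2-TZVP//B3LYP-D3(BJ)/def2-SVP in the gas phase. The pentafluorophenyl ring brings a reaction energy for the pentafluorophenyl member of -6.0 kcal/mol in electronic energy between the separate, relaxed molecules of the two sides at ωB97M-V/def2-TZVP//B3LYP-D3(BJ)/def2-SVP in the gas phase. There is also a reaction energy for the 3-fluorophenyl member of -6.4 kcal/mol in electronic energy between the separate, relaxed molecules of the two sides at ωB97M-V/def2-TZVP//B3LYP-D3(BJ)/def2-SVP in the gas phase. The calculation adds a reaction energy for the 4-bromophenyl member of -6.3 kcal/mol in electronic energy between the separate, relaxed molecules of the two sides at ωB97M-V/def2-TZVP//B3LYP-D3(BJ)/def2-SVP in the gas phase. The remaining value is a reaction energy for the ethoxy member of -5.1 kcal/mol in electronic energy between the separate, relaxed molecules of the two sides at ωB97M-V/def2-TZVP//B3LYP-D3(BJ)/def2-SVP in the gas phase.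

Energies describe the two ends of the path, and the saddle point needs its own questions. These concern bonds and charges, and the terms come with them: by bond order is meant the Wiberg bond order in the IAO basis, by charge the IAO charge, at B3LYP-D3(BJ)/def2-SVP.

Where on the path does the transition state stand? The transition state is central in all six members.

How far have the new bonds come there? For the two heteroatom groups, the two forming bonds have made 53% of their change in bond order on average at the transition state of the fluoro member, and the two forming bonds have made 52% of their change in bond order on average at the transition state of the ethoxy member. Among the aryl rings, the two forming bonds have made 50% of their change in bond order on average at the transition state of the pentafluorophenyl member, and the two forming bonds have made 51% of their change in bond order on average at the transition state of the 3,5-difluorophenyl member. The other two rings are next: the two forming bonds have made 50% of their change in bond order on average at the transition state of the 3-fluorophenyl member, and the two forming bonds have made 50% of their change in bond order on average at the transition state of the 4-bromophenyl member.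

And how evenly do the two bonds change? This has a measure of its own. The calculation assigns a synchronicity of 0.72 at the transition state of the fluoro member, a synchronicity of 0.72 at the transition state of the pentafluorophenyl member and a synchronicity of 0.68 at the transition state of the 3,5-difluorophenyl member. The three others carry a synchronicity of 0.73 at the transition state of the ethoxy member, a synchronicity of 0.72 at the transition state of the 3-fluorophenyl member and a synchronicity of 0.72 at the transition state of the 4-bromophenyl member.

Which of the two forming bonds has moved the more? C8-C7 is further along than C9-O4 at the transition state of the fluoro member. At the transition state of the 3,5-difluorophenyl member, C8-C7 is further along than C9-O4. At the transition state of the ethoxy member, C9-O4 is less advanced than C8-C7.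

What remains to be checked is the charge on the two carbonyl atoms. For the carbon, the calculation places 0.12 e on C7 at the transition state of the fluoro member, 0.14 e on C7 at the transition state of the pentafluorophenyl member and 0.14 e on C7 at the transition state of the 3,5-difluorophenyl member. The same atom carries 0.14 e on C7 at the transition state of the ethoxy member, 0.15 e on C7 at the transition state of the 3-fluorophenyl member and 0.15 e on C7 at the transition state of the 4-bromophenyl member. For the oxygen, two members will serve as a check: the calculation has -0.52 e on O4 at the transition state of the fluoro member and -0.54 e on O4 at the transition state of the 3,5-difluorophenyl member.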